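What sits on the reacting atoms? In `C[C@H:3]([CH:7]=[CH2:8])[O:1][C:5](C)=[CH2:4]` the oxygen O1 links C3 and C5. C3 bears a methyl group and the vinyl group made of C7 and C8. C5 bears a methyl group of its own and the methylene end C4.

Which bonds must change to reach `C/[CH:3]=[CH:7]/[CH2:8][CH2:4][C:5](C)=[O:1]`? C4-C8 forms and O1-C3 breaks. C5-O1 rises to a double bond, and C3-C7 rises to a double bond. C4-C5 drops to a single bond, and C7-C8 drops to a single bond. The six reacting atoms form a ring at the transition state, and its shape on this path is a boat.

How high would one place the barrier from the structures alone? The forecaster reasoned that the methyl group on C3 should ease the loss of the bond to oxygen somewhat. It reasoned that a boat should cost extra energy over a chair, since the two allyl-like fragments would lie over one another.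

What would the reaction energy be? The forecaster expected a strongly favourable value, because a carbonyl double bond and a new carbon-carbon single bond should be worth more than what is given up. The forecaster thought that the methyl ketone and the internal alkene would add a little to this.

On which footing do the energies stand? For this text, what follows is electronic energy at ωB97M-V/def2-TZVP on geometries from B3LYP-D3(BJ)/def2-SVP in the gas phase wherever nothing else is named, with each barrier counted from the reactant at its lowest located minimum.

For the boat saddle point the calculation finds a barrier in electronic energy above the reactant at its lowest located minimum at ωB97M-V/def2-TZVP//B3LYP-D3(BJ)/def2-SVP in the gas phase that comes to 33.9 kcal/mol. The blind forecast of 33.0 kcal/mol for the barrier in electronic energy above the reactant at its lowest located minimum at ωB97M-V/def2-TZVP//B3LYP-D3(BJ)/def2-SVP in the gas phase was 0.9 kcal/mol too low, which counts as a hit.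

Across the whole step the computed result is a reaction energy of -19.7 kcal/mol in electronic energy between the separate, relaxed molecules of the two sides at ωB97M-V/def2-TZVP//B3LYP-D3(BJ)/def2-SVP in the gas phase. On this second quantity, the blind forecast of -19.0 kcal/mol for the reaction energy in electronic energy between the separate, relaxed molecules of the two sides at ωB97M-V/def2-TZVP//B3LYP-D3(BJ)/def2-SVP in the gas phase was 0.7 kcal/mol too high, which counts as a hit.

What do other levels make of the same geometries? With the saddle point and the minima on both sides kept as optimised at B3LYP-D3(BJ)/def2-SVP, the barrier in electronic energy above the reactant at its lowest located minimum in the gas phase comes to 27.4 kcal/mol at B3LYP-D3(BJ)/def2-SVP, 35.2 kcal/mol at M06-2X/6-31G(d), 30.4 kcal/mol at PBE0-D3(BJ)/def2-SVP and 33.9 kcal/mol at ωB97M-V/def2-TZVP. Against the geometry's own level, in electronic energy in the gas phase, the change from B3LYP-D3(BJ)/def2-SVP to PBE0-D3(BJ)/def2-SVP//B3LYP-D3(BJ)/def2-SVP raises the barrier, counted from the reactant at its lowest located minimum, by 3.0 kcal/mol. Likewise, in electronic energy in the gas phase, the change from B3LYP-D3(BJ)/def2-SVP to M06-2X/6-31G(d)//B3LYP-D3(BJ)/def2-SVP raises the barrier, counted from the reactant at its lowest located minimum, by 7.8 kcal/mol.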